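`FC(F)(F)[C:3]#[N+:9][O-:5].c1coc([C:6]#[N:1])n1>>FC(F)(F)[c:3]1[n:9][o:5][c:6](-c2ncco2)[n:1]1`

`C=C[C:3]#[N+:9][O-:5].c1coc([C:6]#[N:1])n1>>C=C[c:3]1[n:9][o:5][c:6](-c2ncco2)[n:1]1`

One class holds both reactions shown: taken from left to right as drawn, either one is a 1,3-dipolar cycloaddition of a nitrile oxide to a cyano group.

One group is all that I have to swap between these two drawings: a trifluoromethyl group on C3 in the trifluoromethyl member, a vinyl group on C3 in the vinyl member. On the left of each arrow stand two molecules. One is the nitrile oxide, a chain of C3, N9 and O5, with a triple bond C3-N9, a formal plus charge on N9 and a formal minus charge on O5. The other, the same molecule in both members, is an oxazole ring carrying a cyano group, with C6 triple-bonded to N1. On the right of each arrow stands one molecule: a new oxadiazole ring of five atoms, made up of C3, N9, O5, C6 and N1, with the oxazole ring attached at C6. Two bonds form: C3-N1 and O5-C6. The triple bonds C3-N9 and N1-C6 are gone, each pair of atoms now joined by a ring bond, and the formal charges on N9 and O5 are gone as well. The changed group sits directly on C3 on both sides, and C3 is itself an atom whose bonds change: on the left it is the carbon of the nitrile oxide, on the right a ring carbon.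

The structures of reactants and products were optimised once, at B3LYP-D3(BJ)/def2-SVP, and both levels use them; the four reaction energies are electronic energies, computed for the gas phase; for both members the reaction energy is taken between the separate, relaxed molecules of the two sides, right-hand side less left-hand side; lower means more negative or less positive, and a lower member is named only where the two differ by more than 1.0 kcal/mol.

The trifluoromethyl member has a reaction energy of -55.7 kcal/mol at B3LYP/def2-SVP, the vinyl member one of -53.0 kcal/mol: the trifluoromethyl member is lower in reaction energy by 2.7 kcal/mol.

For the reaction energy at B3LYP-D3(BJ)/def2-SVP the calculation returns -59.6 kcal/mol for the trifluoromethyl member and -57.2 kcal/mol for the vinyl member: a difference of 2.4 kcal/mol, and the trifluoromethyl member lies lower.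

The difference, the vinyl member's reaction energy less the trifluoromethyl member's, is itself a reaction energy: that of a formal exchange, the vinyl member's reaction run forwards and the trifluoromethyl member's run backwards.

The step from B3LYP/def2-SVP to B3LYP-D3(BJ)/def2-SVP changes the reaction energy of the trifluoromethyl member by -3.9 kcal/mol and that of the vinyl member by -4.2 kcal/mol; the difference was +2.7 kcal/mol and becomes +2.4 kcal/mol: a change of 0.3 kcal/mol.

In this class, where 60 pairs of 45 reactions are counted, signs aside, the median is 4.4 kcal/mol for a reaction energy's shift and 0.4 kcal/mol for a difference's change, and 0.8 kcal/mol bounds the change in eight pairs out of ten; 38 pairs can be ranked at B3LYP/def2-SVP, and at B3LYP-D3(BJ)/def2-SVP the ranking is unchanged in 38, reversed in none and lost, as too close, in none; the pairs counted for the class include this pair.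

Given a further pair from this class, take the difference at B3LYP-D3(BJ)/def2-SVP to be its value at B3LYP/def2-SVP: within 0.8 kcal/mol of that value eight times out of ten; in 38 of the 38 ranked pairs the lower member stays the same; one reaction energy alone shifts by 4.4 kcal/mol in the median, at least double the 0.4 kcal/mol of a difference; whether either level is right in itself, these counts do not say.

The rule, applied to this pair, misses by 0.3 kcal/mol, within the 0.8 kcal/mol allowed; and the trifluoromethyl member keeps the lower reaction energy from B3LYP/def2-SVP to B3LYP-D3(BJ)/def2-SVP.

How often such an estimate holds was counted on some computed cases of the class; for further cases it may hold less often.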